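`CC(C)(C)/[C:6](C)=[S+:8]/[O-:3].FC(F)(F)[C:2]#[CH:1]`

Notes to self on the sulfine step. Ring at the saddle point: five atoms, C6, S8, O3, C1 and C2, and this is where the bonds change.

Drawn out, the step is `CC(C)(C)/[C:6](C)=[S+:8]/[O-:3].FC(F)(F)[C:2]#[CH:1]>>CC(C)(C)[C@@:6]1(C)[S:8][O:3][CH:1]=[C:2]1C(F)(F)F`.

The step drawn here, read from left to right, is a 1,3-dipolar cycloaddition of a sulfine (a thiocarbonyl oxide) to an alkyne.

Reading the structures: C6 carries a methyl group and a tert-butyl group and is doubly bonded to S8. S8 has the positive formal charge, and O3, bonded to it, has the negative one. On the other partner, C2 carries the trifluoromethyl group and C1 carries the hydrogen, with a triple bond between them. Two bonds form, C6-C2 and O3-C1. C6-S8 drops to a single bond and C2-C1 drops to a double bond.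

The saddle point and the minima on both sides were optimised at B3LYP-D3(BJ)/def2-SVP, and each other level here is a single point on those geometries. Open questions for these notes: how high is this saddle point, and what happens to that number when only the level changes? The level is B3LYP-D3(BJ)/def2-SVP in the gas phase and the energies are given in electronic energy, unless something else is named; a barrier is counted from the separated molecules.

Shifts now, taking the basis sets under one functional and then the change of functional. To begin, set against B3LYP-D3(BJ)/def2-SVP, B3LYP-D3(BJ)/6-31G(d)//B3LYP-D3(BJ)/def2-SVP moves the barrier, counted from the separated molecules, by 0.5 kcal/mol, which counts as about the same, both in electronic energy in the gas phase. Staying with that functional, set against B3LYP-D3(BJ)/def2-SVP, B3LYP-D3(BJ)/def2-TZVP//B3LYP-D3(BJ)/def2-SVP raises the barrier, counted from the separated molecules, by 10.5 kcal/mol, both in electronic energy in the gas phase. Changing functional and basis set at once, set against B3LYP-D3(BJ)/def2-SVP, ωB97X-D/6-311+G(d,p)//B3LYP-D3(BJ)/def2-SVP raises the barrier, counted from the separated molecules, by 8.5 kcal/mol, both in electronic energy in the gas phase.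

As for the height of the saddle point itself, the barrier in electronic energy above the separated molecules in the gas phase, always with the saddle point and the minima on both sides as optimised at B3LYP-D3(BJ)/def2-SVP, comes to 8.4 kcal/mol at B3LYP-D3(BJ)/def2-SVP, 7.9 kcal/mol at B3LYP-D3(BJ)/6-31G(d), 18.9 kcal/mol at B3LYP-D3(BJ)/def2-TZVP and 16.9 kcal/mol at ωB97X-D/6-311+G(d,p).

Now the two ends of the step, product against reactants. The level of the geometries gives a reaction energy of -67.4 kcal/mol in electronic energy between the separate, relaxed molecules of the two sides at B3LYP-D3(BJ)/def2-SVP in the gas phase. Next in the same order comes a reaction energy of -65.9 kcal/mol in electronic energy between the separate, relaxed molecules of the two sides at B3LYP-D3(BJ)/6-31G(d)//B3LYP-D3(BJ)/def2-SVP in the gas phase. The third entry is a reaction energy of -46.0 kcal/mol in electronic energy between the separate, relaxed molecules of the two sides at B3LYP-D3(BJ)/def2-TZVP//B3LYP-D3(BJ)/def2-SVP in the gas phase. The fourth entry is a reaction energy of -61.2 kcal/mol in electronic energy between the separate, relaxed molecules of the two sides at ωB97X-D/6-311+G(d,p)//B3LYP-D3(BJ)/def2-SVP in the gas phase. Outside that comparison, ωB97M-V/def2-TZVP, which benchmarks usually find more accurate, gives this step a barrier of 19.9 kcal/mol and a reaction energy of -54.0 kcal/mol on the same geometries.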